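Student: What would someone see coming for this ring closure from the drawings alone, and how high does the barrier come out?

The forecaster thought at once of a three-atom unit adding across an alkene to close a five-membered ring. Let me set the structures down before its reasoning. The reaction is `[CH:8]#[N+:4][NH-:5].C[C:1](C)=[CH2:9]>>C[C:1]1(C)[NH:5][N:4]=[CH:8][CH2:9]1`, and partner A is `[CH:8]#[N+:4][NH-:5]`, which bears N4, N5 and C8, and partner B is `[CH2:9]=[C:1](C)C`, which bears C1 and C9. In the drawing, C8-C9 forms and N5-C1 forms, the triple bond C8-N4 drops to a double bond, and the double bond C9-C1 drops to a single bond. C1 carries the two methyl groups, while C9 is the methylene end of the alkene. The product `CC1(C)CC=NN1` is a ring of five atoms.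

For the barrier, the forecaster reasoned that a nucleophilic three-atom partner should add to a plain alkyl alkene in one moderate climb. It expected that climb to be pushed up somewhat, since the alkene was thought to be only weakly activated and the other partner would have to bend at its carbon end.

For the two new bonds, the forecaster argued that the carbon end C8 should carry the largest orbital coefficient. It judged that C9 would be the open and most electrophilic end of the alkene, so the carbon-carbon contact should be the shorter one at the saddle point; that polarity is probably mistaken, since the methyl groups on C1 make C9 the nucleophilic end. The nitrogen-carbon contact was expected to stay long, since it goes to the carbon with two methyl groups and the coefficient on nitrogen was thought to be smaller.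

For the look of the saddle point, the forecaster reasoned that both contacts would still be extended and both partners little distorted. It expected the energy released on ring closure to move the saddle point toward the starting side, so its guess was early.

Now to the calculation, geometry to begin with. The reacting atoms form a ring of five atoms at the saddle point, and the path has a single stage. The optimised saddle point has C8-C9 at 2.26 Å at the transition state. On this carbon-carbon distance, the forecast of 2.15 Å for C8-C9 was 0.11 Å too short, which counts as a hit. The other contact appears as N5-C1 at 2.52 Å. The forecast of 2.60 Å for N5-C1 was 0.08 Å too long, which counts as a hit.

How far have these bonds come? A word on definitions: the charges are IAO charges and the bond orders are of Wiberg's kind, in the IAO basis, at B3LYP-D3(BJ)/def2-SVP. By that measure, C8-C9 has made 27% of its change in bond order at the transition state, and N5-C1 has made 19% of its change in bond order. Put as one figure, on average the two forming bonds stand at 23% of their change in bond order. Regarding the position of the saddle point along the path, the blind forecast that the transition state would be early holds: the transition state is early.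

That leaves the energy. The convention is this: the level is ωB97M-V/def2-TZVP//B3LYP-D3(BJ)/def2-SVP in the gas phase and the energies are given in electronic energy, unless something else is named; a barrier is counted from the separated molecules. Splitting the climb into its parts, the 11.7 kcal/mol of electronic energy to distort partner A, the 4.6 kcal/mol of electronic energy to distort partner B and the electronic interaction energy of -10.4 kcal/mol between them add up to the barrier of 5.9 kcal/mol in electronic energy above the separated molecules at B3LYP-D3(BJ)/def2-SVP in the gas phase. The single-point energy on that same geometry yields a barrier of 9.6 kcal/mol in electronic energy above the separated molecules at ωB97M-V/def2-TZVP//B3LYP-D3(BJ)/def2-SVP in the gas phase. For your question about the height, the blind forecast of 10.0 kcal/mol for the barrier in electronic energy above the separated molecules at ωB97M-V/def2-TZVP//B3LYP-D3(BJ)/def2-SVP in the gas phase was 0.4 kcal/mol too high, which counts as a hit.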